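In `C[C@H:7]1[C:2](c2ccccc2F)=[CH:4][CH2:8][S:5]1(=O)=O>>C/[CH:7]=[C:2](\c1ccccc1F)[CH:4]=[CH2:8].O=[S:5]=O`, two bonds have to be broken, C7-S5 and C8-S5, and both end at the sulfur atom S5. No new pair of atoms is joined: every other change lies in the order of a bond that is already there. The step drawn here, read from left to right, is a cheletropic loss of sulfur dioxide from a 3-sulfolene to a diene.

The reactant is a five-membered ring of S5, C7, C2, C4 and C8. S5 carries two doubly bonded oxygen atoms, and its other two neighbours are the ring carbons C7 and C8. C7 is a stereocentre: it bears a methyl group and one hydrogen, and it stands between S5 and C2. C2 bears a phenyl ring with a fluorine atom at an ortho position. C2 and C4 share the one double bond of the five-membered ring, and C4 bears one hydrogen. C8 is a methylene carbon between C4 and S5. The two carbon atoms bonded to sulfur are therefore unlike: C7 carries the methyl group, whereas C8 carries two hydrogens.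

With both bonds to S5 broken, C7-C2 rises to a double bond, C4-C8 rises to a double bond and C2-C4 drops to a single bond. The organic product is an open chain in which C8 is a terminal methylene carbon and C7 is no longer a stereocentre, with its methyl group drawn cis to the fluorophenyl group across C7-C2. S5 departs with its two oxygen atoms as sulfur dioxide.

On geometries from B3LYP-D3(BJ)/def2-SVP throughout: electronic energies in the gas phase, with barriers from the reactant at its lowest located minimum. From B3LYP-D3(BJ)/def2-SVP to ωB97M-V/def2-TZVP this step's barrier goes from 19.3 kcal/mol to 32.7 kcal/mol: by +13.4 kcal/mol. For that change the class's median is +14.2 kcal/mol over 477 steps computed alike; eight of ten lie between +13.2 kcal/mol and +15.4 kcal/mol; this step lies inside that span. Add the class's median to a barrier at B3LYP-D3(BJ)/def2-SVP: in eight of ten or more of these steps the sum lay within 1.2 kcal/mol of the barrier at ωB97M-V/def2-TZVP; on a next step of the class allow for as much. On this step itself 19.3 kcal/mol with the median added gives 33.5 kcal/mol, 0.8 kcal/mol from the 32.7 kcal/mol at ωB97M-V/def2-TZVP: within that allowance.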